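`CC(C)(C)[N:6]=[N+:4]=[N-:9].C[C:1]#[C:7]c1ccoc1`

We begin with the ring of five atoms in which the bonds change: N6, N4 and N9 come from the azide, C1 and C7 from the alkyne. Let us write the step on the board as drawn, with the labels on the reacting atoms: `CC(C)(C)[N:6]=[N+:4]=[N-:9].C[C:1]#[C:7]c1ccoc1>>CC(C)(C)[n:6]1[n:4][n:9][c:1](C)[c:7]1-c1ccoc1`. The step drawn here, read from left to right, is a 1,3-dipolar cycloaddition of an azide to an alkyne.

Now we read the two partners slowly. In the azide the chain runs N6, N4, N9, with a formal positive charge on N4 and a formal negative charge on N9, and N6 carries the tert-butyl group. In the alkyne, C1 and C7 are joined by the triple bond. C1 carries a methyl group, and C7 carries the furan ring, joined through one of its ring carbons. On the right of the arrow all five labelled atoms stand in one ring. Every atom of the two partners is still there, so we can count what the drawing demands: two bonds form, N6-C7 and N9-C1. Each alkyne carbon picks up a new partner, C1 in N9 and C7 in N6. The tert-butyl group stays on N6, the methyl group stays on C1 and the furan ring stays on C7, so the three groups sit on neighbouring atoms of the new ring.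

Two conventions go up on the board next. The bond orders are of Wiberg's kind, in the IAO basis. Energies are given in electronic energy at B3LYP-D3(BJ)/def2-SVP in the gas phase and a barrier is counted from the complex of the two partners, unless something else is named.

Where on the path does the transition state lie? The transition state is reached at 28% of the stretch of the path in which the bonds change. And how far have the two forming bonds come there by bond order? The two forming bonds have made 23% of their change in bond order at the transition state, on average: by that measure (under 40% early, over 60% late) it is early; where it lies on the way, in per cent of the stretch, is another measure. How high is the climb to it? The climb comes out as a 24.0 kcal/mol barrier in electronic energy above the complex of the two partners at B3LYP-D3(BJ)/def2-SVP in the gas phase. Beside it we set a 27.6 kcal/mol barrier in electronic energy above the complex of the two partners at ωB97M-V/def2-TZVP//B3LYP-D3(BJ)/def2-SVP in the gas phase.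

Our eyes go to the two pairs of atoms that have to meet, N6 with C7 and N9 with C1: once 28% of the stretch of the path in which the bonds change lies behind, the electronic energy at B3LYP-D3(BJ)/def2-SVP in the gas phase has come to 24.0 kcal/mol above the complex of the two partners; N6-C7 measures 2.32 Å (bond order 0.23), N9-C1 measures 2.05 Å (0.35).

Then we take up the same two pairs, N6 with C7 and N9 with C1, once more: once 76% of that stretch lies behind, the energy has come to -12.3 kcal/mol; N6-C7 measures 1.82 Å (bond order 0.83), N9-C1 measures 1.42 Å (1.15).

The path goes on beyond the point at 76% of that stretch: the energy there is still 47.5 kcal/mol above the minimum at the product end of the path. For the whole step, the calculation gives a reaction energy that comes to -59.8 kcal/mol in electronic energy between the minima at the two ends of the path at B3LYP-D3(BJ)/def2-SVP in the gas phase.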